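Question: what does the step `C[SiH:7](C)[C@@H:9]1[CH:4]=[CH:2][CH:5]=[C:6]1c1cc(F)cc(F)c1>>C[SiH:7](C)[C@:6]1(c2cc(F)cc(F)c2)[CH:9]=[CH:4][CH:2]=[CH:5]1` do, which bonds change, and how high is its barrier?

C9 is a saturated ring carbon that carries the dimethylsilyl group through Si7, along with one hydrogen. Si7 itself holds two methyl groups and one hydrogen. Next to C9 stands C6, a ring carbon that bears the difluorophenyl group and is double-bonded to C5. In the product C6 carries both Si7 and the difluorophenyl group, and C9 holds one hydrogen and a double bond to C4. Both structures hold a five-membered ring. Si7-C6 forms and Si7-C9 breaks. In the drawing, C9-C4 and C5-C2 each rise to a double bond, while C6-C5 and C2-C4 each drop to a single bond.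

The step drawn here, read from left to right, is a [1,5]-sigmatropic shift of a silyl group around a cyclopentadiene ring.

From the structures one would expect silicon to bridge C9 and C6 in a single cyclic transition state. The forecaster reasoned that the path should run in one stage over it. The forecaster thought that the soft bonds of silicon to carbon would let the bond to C9 loosen as the bond to C6 formed, with neither clearly ahead. The forecaster argued that the product would lie above the reactant because the difluorophenyl group would lose its conjugation with the ring. The forecaster concluded that the bridging geometry would keep the transition state central. It reasoned that such a product should push the barrier up from that of the same shift without the substituents.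

Now the path, from the reactant end. By bond order is meant the Wiberg bond order in the IAO basis. What follows is electronic energy at B3LYP-D3(BJ)/def2-SVP in the gas phase wherever nothing else is named, with each barrier counted from the minimum at the reactant end of the path.

The atoms to watch are Si7, C9 and C6. At 1% of the stretch of the path in which the bonds change the electronic energy at B3LYP-D3(BJ)/def2-SVP in the gas phase is 6.8 kcal/mol above the minimum at the reactant end of the path, with Si7-C6 at 2.64 Å (bond order 0.06), Si7-C9 at 1.98 Å (0.72).

Where does the transition state lie? The transition state comes at 53% of the stretch of the path in which the bonds change. The blind forecast that the transition state would be central holds: judged by how far the bond changes have come, the transition state is central.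

The climb to the transition state comes out as a barrier in electronic energy above the minimum at the reactant end of the path at B3LYP-D3(BJ)/def2-SVP in the gas phase that comes to 17.1 kcal/mol. Beside it stands a barrier in electronic energy above the minimum at the reactant end of the path at ωB97M-V/def2-TZVP//B3LYP-D3(BJ)/def2-SVP in the gas phase that comes to 14.9 kcal/mol. For the height, the blind forecast of 17.0 kcal/mol for the barrier in electronic energy above the minimum at the reactant end of the path at B3LYP-D3(BJ)/def2-SVP in the gas phase came out 0.1 kcal/mol too low, which counts as a hit.

Do Si7-C9 and Si7-C6 change together or one after the other? The blind forecast that the two bonds would change together along the path holds: along the path Si7-C9 and Si7-C6 change together. At the transition state, Si7-C9 and Si7-C6 are about equally far along. Si7-C9 is half changed at 51% of the stretch of the path in which the bonds change, and Si7-C6 is half changed at 52% of that stretch. As for the shape of the profile, the blind forecast that the path would run in one stage holds: the path has a single stage.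

Back at Si7, the atoms to read are C6 and C9. At 98% of the stretch of the path in which the bonds change the electronic energy at B3LYP-D3(BJ)/def2-SVP in the gas phase is 10.3 kcal/mol above the minimum at the reactant end of the path, with Si7-C6 at 2.01 Å (bond order 0.65), Si7-C9 at 2.59 Å (0.08).

At 98% of that stretch the path is not yet at its end: the energy there lies 3.2 kcal/mol above the minimum at the product end of the path. The calculation gives a reaction energy in electronic energy between the minima at the two ends of the path at B3LYP-D3(BJ)/def2-SVP in the gas phase that comes to 7.1 kcal/mol.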